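`C[C:5]1=[C:3](N)O[CH2:9][C:7]1=[O:2]`

As drawn, a methyl group sits on C5, an amino group and the ring oxygen on C3, the carbonyl oxygen O2 on C7, and two hydrogens on C9, in the step `C[C:5]1=[C:3](N)O[CH2:9][C:7]1=[O:2]>>C[C:5](=[C:7]=[O:2])[C@:3]1(N)O[CH2:9]1`. By its class are meant the steps of two public data sets, computed anew, that share its pattern of bonds formed, broken and changed in order between the same elements.

What is the reactant? `C[C:5]1=[C:3](N)O[CH2:9][C:7]1=[O:2]` is a five-membered ring of C5, C3, the ring oxygen, C9 and C7, with one double bond in the ring, between C3 and C5, and a ketone at C7. C5 thus links the ketone carbon to the carbon bearing the amino group. The ring oxygen is bonded to C3 and to C9, and neither of these two bonds changes in this step.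

Which bonds are broken and made? C9-C7 breaks, and the five-membered ring opens there. C9-C3 forms, a new bond between the methylene carbon and the carbon bearing the amino group. C9 thus changes its carbon partner from C7 to C3, and its bond to the ring oxygen stays.

What happens around C5? C3-C5 drops to a single bond. C7-C5 rises to a double bond. C7-O2 is drawn as a double bond on both sides of the arrow.

What is new in the product? `C[C:5](=[C:7]=[O:2])[C@@:3]1(N)[CH2:9]O1` has a three-membered ring of two carbons and one oxygen, an epoxide, and an open-chain ketene group. C3 now bears the amino group, the ring oxygen, C9 and C5, and it is drawn as a stereocentre. C5 bears the methyl group, C3 and C7, and C7 bears C5 and O2.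

Both barriers are electronic energies in the gas phase, counted from the minimum at the reactant end of the path, on geometries from B3LYP-D3(BJ)/def2-SVP. +0.5 kcal/mol: by so much this step's barrier moves from M06-2X/def2-TZVP, 76.8 kcal/mol, to ωB97M-V/def2-TZVP, 77.3 kcal/mol. Its class, 808 steps computed alike, has a median of +0.4 kcal/mol for that change, with eight of ten from -1.1 kcal/mol to +2.2 kcal/mol: this step lies inside that span. Between M06-2X/def2-TZVP and ωB97M-V/def2-TZVP the class's median move is small, +0.4 kcal/mol: on a next step of this class computed alike it is the allowance that counts: 1.8 kcal/mol around the barrier at M06-2X/def2-TZVP with the median added, as in eight of ten or more of these steps. For this step too the sum came within the allowance: 77.2 kcal/mol, 0.1 kcal/mol from its barrier at ωB97M-V/def2-TZVP; with nothing added the two barriers lie 0.5 kcal/mol apart; this step is itself among the 808 steps counted.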